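In `Cl/[CH:6]=[CH:7]/[CH:9]=[CH2:2].FC[CH:4]=[O:1]>>FC[C@H:4]1[C@H:6](Cl)[CH:7]=[CH:9][CH2:2][O:1]1`, two bonds have to form, C6-C4 and C2-O1, and the drawing shows none that breaks. The other changes lie in bonds already present: C4-O1 drops to a single bond, C6-C7 and C9-C2 each drop to a single bond, and C7-C9 rises to a double bond. C4 carries the fluoromethyl group and C6 carries the chlorine, so the two substituents end up on neighbouring ring carbons, while O1 and C2 close the ring on the other side. The product is a six-membered ring that contains one oxygen atom and the double bond C7-C9. As drawn, from left to right, this step is a hetero-Diels-Alder reaction of a diene with a heterodienophile. The transition state of this path is exo, and its reacting atoms form a ring of six atoms.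

How high is the barrier to reach it? One and the same saddle point carries several correct numbers. Which kind of energy is quoted, and which method supplies it? The level is ωB97M-V/def2-TZVP//B3LYP-D3(BJ)/def2-SVP in the gas phase, the energies are given in electronic energy and a barrier is counted from the separated molecules, unless something else is named. On this convention the calculation finds a 24.5 kcal/mol barrier at ωB97M-V/def2-TZVP//B3LYP-D3(BJ)/def2-SVP in the gas phase, in electronic energy, above the separated molecules.

What happens to this number when terms beyond the bare electronic energy enter? Zero-point energy is the vibrational energy that molecules retain even in their lowest vibrational state. With this term, the step has a 27.3 kcal/mol barrier at ωB97M-V/def2-TZVP//B3LYP-D3(BJ)/def2-SVP in the gas phase, in electronic energy with zero-point energy, above the separated molecules. Seen from the optimisation level, going from electronic energy to electronic energy with zero-point energy at B3LYP-D3(BJ)/def2-SVP in the gas phase raises the barrier, counted from the separated molecules, by 2.8 kcal/mol. Enthalpy is the next kind of energy, and for it the step shows a 26.0 kcal/mol barrier at ωB97M-V/def2-TZVP//B3LYP-D3(BJ)/def2-SVP in the gas phase, in enthalpy, above the separated molecules. At the optimisation level, going from electronic energy to enthalpy at B3LYP-D3(BJ)/def2-SVP in the gas phase raises the barrier, counted from the separated molecules, by 1.5 kcal/mol. Free energy comes next, where the harmonic treatment gives a 41.1 kcal/mol barrier at ωB97M-V/def2-TZVP//B3LYP-D3(BJ)/def2-SVP in the gas phase, in free energy (harmonic, 1 atm), above the separated molecules. From the optimisation level again, going from electronic energy to free energy (harmonic, 1 atm) at B3LYP-D3(BJ)/def2-SVP in the gas phase raises the barrier, counted from the separated molecules, by 16.6 kcal/mol. How do the low modes enter? The treatment after Grimme gives a 41.1 kcal/mol barrier at ωB97M-V/def2-TZVP//B3LYP-D3(BJ)/def2-SVP in the gas phase, in free energy (low modes after Grimme, 1 atm), above the separated molecules. And the standard state? With the other standard state, the harmonic treatment gives a 39.2 kcal/mol barrier at ωB97M-V/def2-TZVP//B3LYP-D3(BJ)/def2-SVP in the gas phase, in free energy (harmonic, 1 M), above the separated molecules, and the treatment after Grimme gives a 39.2 kcal/mol barrier at ωB97M-V/def2-TZVP//B3LYP-D3(BJ)/def2-SVP in the gas phase, in free energy (low modes after Grimme, 1 M), above the separated molecules. For the harmonic case at the optimisation level, going from electronic energy to free energy (harmonic, 1 M) at B3LYP-D3(BJ)/def2-SVP in the gas phase raises the barrier, counted from the separated molecules, by 14.7 kcal/mol.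

Now the geometries stay fixed, and the method that evaluates the energy changes. What does each method give? The barrier in electronic energy above the separated molecules in the gas phase, always with the saddle point and the minima on both sides as optimised at B3LYP-D3(BJ)/def2-SVP, comes to 17.2 kcal/mol at B3LYP-D3(BJ)/def2-SVP, 16.9 kcal/mol at B3LYP-D3(BJ)/6-31G(d), 24.2 kcal/mol at M06-2X/def2-TZVP, 25.0 kcal/mol at ωB97X-D/6-311+G(d,p) and 24.5 kcal/mol at ωB97M-V/def2-TZVP. Taking the levels in turn, set against B3LYP-D3(BJ)/def2-SVP, B3LYP-D3(BJ)/6-31G(d)//B3LYP-D3(BJ)/def2-SVP moves the barrier, counted from the separated molecules, by 0.3 kcal/mol: the two values count as about the same; both barriers are in electronic energy in the gas phase. Next in the series, set against B3LYP-D3(BJ)/def2-SVP, M06-2X/def2-TZVP//B3LYP-D3(BJ)/def2-SVP raises the barrier, counted from the separated molecules, by 7.0 kcal/mol; both barriers are in electronic energy in the gas phase. For the third alternative, set against B3LYP-D3(BJ)/def2-SVP, ωB97X-D/6-311+G(d,p)//B3LYP-D3(BJ)/def2-SVP raises the barrier, counted from the separated molecules, by 7.8 kcal/mol; both barriers are in electronic energy in the gas phase.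

Where does the step lead, once the ring is closed? The step ends with a reaction energy of -26.3 kcal/mol at ωB97M-V/def2-TZVP//B3LYP-D3(BJ)/def2-SVP in the gas phase, in electronic energy, between the minima at the two ends of the path. The optimisation level gives a reaction energy of -23.2 kcal/mol at B3LYP-D3(BJ)/def2-SVP in the gas phase, in electronic energy, between the minima at the two ends of the path.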